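How high is the barrier when this bicyclic molecule comes apart, and what does its transition state look like? It helps to begin where a forecaster began. The forecaster could see the structures, the bonds that change, the level of theory, the medium and what was asked. It could see no number of the calculation. So let us read the drawing first.

Here is the step: `N#C[C:5]1=[C:1](c2ccccc2F)[C@@H:8]2O[C@H:3]1[CH:4]=[CH:6]2>>N#C[C:5]#[C:1]c1ccccc1F.o1[cH:8][cH:6][cH:4][cH:3]1`. The step drawn here, read from left to right, is a retro-Diels-Alder loss of an alkyne from a 7-oxanorbornadiene to a furan.

Take the left side atom by atom. C5 carries the cyano group and C1 carries the fluorophenyl group, and a double bond joins C5 and C1. C8 is bonded to C1, C3 is bonded to C5, and the ring oxygen bridges C8 and C3. A second double bond joins C4 and C6, and these two atoms complete the carbon path from C3 to C8. Two bonds break: C8-C1 and C3-C5. On the right side, C5 and C1 are joined by a triple bond in one molecule, with the cyano group and the fluorophenyl group at its two ends. The other molecule is the five-membered ring of furan, made of C8, C6, C4, C3 and the oxygen.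

The forecaster reasoned that the bicyclic frame should come apart fairly readily, since the departing furan ring would gain stabilisation. The forecaster argued that the cyano group should help as well by stabilising the partly broken bond at C5. The forecaster inferred a figure for the barrier in electronic energy from these arguments. The forecaster reasoned that C3-C5 should be the more advanced of the two breaking bonds, since charge developing at C5 could spread onto the nitrogen of the cyano group. The forecaster thought that C8-C1 at the aryl-bearing carbon should trail somewhat. The forecaster assumed that the two separated products would lie above the reactant in electronic energy. The forecaster concluded that the transition state should sit toward the products and be late.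

Now to the calculation, starting with the energy: energies are given in electronic energy at ωB97M-V/def2-TZVP//B3LYP-D3(BJ)/def2-SVP in the gas phase, unless something else is named, and a barrier is counted from the minimum at the reactant end of the path. The climb comes out as a 40.1 kcal/mol barrier in electronic energy above the minimum at the reactant end of the path at ωB97M-V/def2-TZVP//B3LYP-D3(BJ)/def2-SVP in the gas phase. The blind forecast of 28.0 kcal/mol for the barrier in electronic energy above the minimum at the reactant end of the path at ωB97M-V/def2-TZVP//B3LYP-D3(BJ)/def2-SVP in the gas phase came out 12.1 kcal/mol too low. The saddle point has a single imaginary frequency of 433i cm-1. The path runs in one stage.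

Next come the two breaking bonds. The optimised reactant has C8-C1 at 1.56 Å at the reactant end of the path and C3-C5 at 1.56 Å. The computed saddle-point geometry has C8-C1 at 2.08 Å at the transition state. The forecast of 2.15 Å for C8-C1 came out 0.07 Å too long, which counts as a hit. On the cyano side, the same geometry has C3-C5 at 2.26 Å. The forecast of 2.30 Å for C3-C5 came out 0.04 Å too long, which counts as a hit. C3-C5 at the transition state, 2.26 Å, is longer than C8-C1, 2.08 Å.

The bonding can be followed in numbers too: charges are IAO charges and bond orders are Wiberg bond orders in the IAO basis, at B3LYP-D3(BJ)/def2-SVP. The two breaking bonds carry a C8-C1 bond order of 0.43 at the transition state and a C3-C5 bond order of 0.32. In the five-membered ring the same structure has a C8-C6 bond order of 1.28, a C4-C3 bond order of 1.32 and a C6-C4 bond order of 1.55. Between C5 and C1 the calculation has a C5-C1 bond order of 2.15. C8-C1 makes up 58% of the stretching of the two breaking bonds in the imaginary mode, and C3-C5 makes up 42% of the stretching of the two breaking bonds in the imaginary mode.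

Where along the path, then, does the saddle point stand? C8-C1 has covered 55% of the way to its product bond order at the transition state, and C3-C5 has covered 66% of the way to its product bond order. On average the two breaking bonds stand at 61% of their change in bond order. The blind forecast that the transition state would be late holds: the saddle point is late.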